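I start with the bonds. In `C[C:7](=[CH2:8])[N-:4][N+:5]#[C:6]c1ccc(C#N)cc1>>C[C:7]1=[N:4][N:5]=[C:6](c2ccc(C#N)cc2)[CH2:8]1` one bond has to be made: C6-C8, which joins the carbon carrying the aryl ring to the methylene end of the vinyl group. No bond has to break outright. N4-C7 rises to a double bond. C7-C8 drops to a single bond. C6-N5 drops from a triple to a double bond. The reactant as drawn has a negative charge on N4 and a positive charge on N5, and the product carries neither. The product holds a five-membered ring of three carbons and two nitrogens, with a methyl group on one ring carbon and the aryl ring, with its cyano group, on another.

As drawn, from left to right, this step is a 1,5-electrocyclisation of an N-vinyl nitrile imine.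

Now I set down what is open. How high is the saddle point between these two structures? Does that height stay put when I change the kind of energy? Does it stay put when I change the level of theory? And where does the step end?

I fix my reference before I answer: unless the sentence names something else, read every energy as electronic energy at ωB97M-V/def2-TZVP on geometries from B3LYP-D3(BJ)/def2-SVP in the gas phase and every barrier as measured from the reactant at its lowest located minimum.

On that footing the step has a 13.7 kcal/mol barrier above the reactant at its lowest located minimum, in electronic energy at ωB97M-V/def2-TZVP//B3LYP-D3(BJ)/def2-SVP in the gas phase. That is one number for one saddle point, and I now keep the saddle point and walk through the kinds of energy.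

One rung on, I write down a 12.9 kcal/mol barrier above the reactant at its lowest located minimum, in electronic energy with zero-point energy at ωB97M-V/def2-TZVP//B3LYP-D3(BJ)/def2-SVP in the gas phase. Seen from the geometry's own level, going from electronic energy to electronic energy with zero-point energy at B3LYP-D3(BJ)/def2-SVP in the gas phase moves the barrier, counted from the reactant at its lowest located minimum, by 0.8 kcal/mol: the two values count as about the same.

The next rung carries a 12.3 kcal/mol barrier above the reactant at its lowest located minimum, in enthalpy at ωB97M-V/def2-TZVP//B3LYP-D3(BJ)/def2-SVP in the gas phase. Going from electronic energy to enthalpy at B3LYP-D3(BJ)/def2-SVP in the gas phase lowers the barrier, counted from the reactant at its lowest located minimum, by 1.4 kcal/mol.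

Now I reach free energy, and I note a 14.3 kcal/mol barrier above the reactant at its lowest located minimum, in free energy (harmonic, 1 atm) at ωB97M-V/def2-TZVP//B3LYP-D3(BJ)/def2-SVP in the gas phase. Going from electronic energy to free energy (harmonic, 1 atm) at B3LYP-D3(BJ)/def2-SVP in the gas phase moves the barrier, counted from the reactant at its lowest located minimum, by 0.6 kcal/mol: the two values count as about the same.

The treatment of the low modes comes next, and here the step shows a 13.7 kcal/mol barrier above the reactant at its lowest located minimum, in free energy (low modes after Grimme, 1 atm) at ωB97M-V/def2-TZVP//B3LYP-D3(BJ)/def2-SVP in the gas phase. Going from electronic energy to free energy (low modes after Grimme, 1 atm) at B3LYP-D3(BJ)/def2-SVP in the gas phase moves the barrier, counted from the reactant at its lowest located minimum, by 0.0 kcal/mol: the two values count as about the same.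

For dissolved species, the standard state of a free energy is the reference concentration at which each species is taken to be present.

With that reference in place, I write down a 14.3 kcal/mol barrier above the reactant at its lowest located minimum, in free energy (harmonic, 1 M) at ωB97M-V/def2-TZVP//B3LYP-D3(BJ)/def2-SVP in the gas phase, and beside it a 13.7 kcal/mol barrier above the reactant at its lowest located minimum, in free energy (low modes after Grimme, 1 M) at ωB97M-V/def2-TZVP//B3LYP-D3(BJ)/def2-SVP in the gas phase. Going from electronic energy to free energy (harmonic, 1 M) at B3LYP-D3(BJ)/def2-SVP in the gas phase moves the barrier, counted from the reactant at its lowest located minimum, by 0.6 kcal/mol: the two values count as about the same. Likewise, going from electronic energy to free energy (low modes after Grimme, 1 M) at B3LYP-D3(BJ)/def2-SVP in the gas phase moves the barrier, counted from the reactant at its lowest located minimum, by 0.0 kcal/mol: the two values count as about the same.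

That finishes the kinds of energy. Now the method, with the structures held fixed. Keeping the structures of the saddle point and of the minima on both sides as B3LYP-D3(BJ)/def2-SVP gave them, the barrier in electronic energy above the reactant at its lowest located minimum in the gas phase is 17.7 kcal/mol at B3LYP-D3(BJ)/def2-SVP, 17.2 kcal/mol at M06-2X/6-311+G(d,p), 17.1 kcal/mol at M06-2X/6-31G(d), 17.8 kcal/mol at PBE0-D3(BJ)/def2-SVP and 13.7 kcal/mol at ωB97M-V/def2-TZVP.

How far does each of the others stand from the geometry's own level? I take them one at a time. Set against B3LYP-D3(BJ)/def2-SVP, M06-2X/6-31G(d)//B3LYP-D3(BJ)/def2-SVP moves the barrier, counted from the reactant at its lowest located minimum, by 0.6 kcal/mol: the two values count as about the same; both barriers are in electronic energy in the gas phase. Next, set against B3LYP-D3(BJ)/def2-SVP, M06-2X/6-311+G(d,p)//B3LYP-D3(BJ)/def2-SVP moves the barrier, counted from the reactant at its lowest located minimum, by 0.5 kcal/mol: the two values count as about the same; both barriers are in electronic energy in the gas phase. Then, set against B3LYP-D3(BJ)/def2-SVP, PBE0-D3(BJ)/def2-SVP//B3LYP-D3(BJ)/def2-SVP moves the barrier, counted from the reactant at its lowest located minimum, by 0.1 kcal/mol: the two values count as about the same; both barriers are in electronic energy in the gas phase.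

Where does the step lead?

The path has a -40.5 kcal/mol reaction energy between the minima at the two ends of the path, in electronic energy at B3LYP-D3(BJ)/def2-SVP in the gas phase.

The step has a -52.6 kcal/mol reaction energy between the minima at the two ends of the path, in electronic energy at ωB97M-V/def2-TZVP//B3LYP-D3(BJ)/def2-SVP in the gas phase.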